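Good morning, everyone. Take the bonds straight away: in `COC(=O)C[C:7]([N-:3][N+:2]#[C:1]C)=[O:4]>>COC(=O)C[c:7]1[n:3][n:2][c:1](C)[o:4]1` you have to make C1-O4, and the drawing has no bond that you must break outright.

Read the left side atom by atom. C1 carries a methyl group and is triple-bonded to N2, which bears the formal positive charge. N3 bears the formal negative charge and is joined to N2 and to C7. C7 holds O4 as a carbonyl oxygen, and its third neighbour is a methylene carbon that leads on to the methyl ester. So the chain O4, C7, N3, N2, C1 has an atom at each end that you can join, and the new bond does just that. On the right you find a five-membered ring holding one oxygen and two nitrogens, with a methyl group and the ester-bearing methylene as its substituents. The ester group is drawn alike on both sides.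

The step drawn here, read from left to right, is a ring closure of an N-acyl nitrile imine to a 1,3,4-oxadiazole.

What else does the drawing demand of you? C7-O4 drops to a single bond, and N3-C7 rises to a double bond. C1-N2 is drawn triple on the left and is a ring bond on the right. Three things stay open for you: where the transition state lies, how high it stands, and how far apart C1 and O4 are there.

For the energies, barriers are counted from the minimum at the reactant end of the path; unless something else is named they are given in electronic energy, in the gas phase, at B3LYP-D3(BJ)/def2-SVP. For the bonds, charges are IAO charges and bond orders are Wiberg bond orders in the IAO basis. The path has a single stage.

Where does the transition state lie? The transition state lies at 25% of the stretch of the path in which the bonds change. And how far has the bond change come there? Judged by how far the bond change has come at the transition state, 15% (under 40% early, over 60% late), the transition state is early; the per cent of the stretch says where it lies on the way, which is another measure.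

How high is the climb? The path has a barrier of 6.8 kcal/mol in electronic energy above the minimum at the reactant end of the path at B3LYP-D3(BJ)/def2-SVP in the gas phase. Beside it stands a barrier of 4.8 kcal/mol in electronic energy above the minimum at the reactant end of the path at ωB97M-V/def2-TZVP//B3LYP-D3(BJ)/def2-SVP in the gas phase.

How far apart are C1 and O4 at the top? At 25% of the stretch of the path in which the bonds change the electronic energy at B3LYP-D3(BJ)/def2-SVP in the gas phase is 6.8 kcal/mol above the minimum at the reactant end of the path, with C1-O4 at 2.32 Å (bond order 0.21).

At what point does C1-O4 reach half of its change? C1-O4 reaches half of its change at 61% of the stretch of the path in which the bonds change.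

Now look at C1-O4. At 98% of the stretch of the path in which the bonds change the electronic energy at B3LYP-D3(BJ)/def2-SVP in the gas phase is 24.2 kcal/mol below the minimum at the reactant end of the path, with C1-O4 at 1.45 Å (bond order 1.01). At 98% of that stretch the path is not yet at its end: the energy there lies 7.5 kcal/mol above the minimum at the product end of the path. The calculation finds a reaction energy of -31.7 kcal/mol in electronic energy between the minima at the two ends of the path at B3LYP-D3(BJ)/def2-SVP in the gas phase. On the same geometries the more reliable ωB97M-V/def2-TZVP gives this step a reaction energy of -40.0 kcal/mol.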